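Given `C=[CH:6]/[CH:7]=[C:3](/N)[N:1](N)N>>N[C:3]#[CH:7].C=[CH:6][N:1](N)N`, which bonds have to be made and broken, and what stands at the reacting atoms?

A class here gathers steps in which the same bonds change; in this step a carbon-nitrogen bond forms, a carbon-carbon bond breaks, a carbon-nitrogen bond breaks and a carbon-carbon double bond becomes a triple bond; its fellow members are steps that start from one molecule, from a public data set, recomputed here. The sorting looks at the changing bonds and at which of them share an atom, at nothing beyond in the molecule; the members hold up to 10 non-hydrogen atoms.

N1-C6 has to form, while C7-C6 and N1-C3 have to break, and C3-C7 rises from a double to a triple bond. The reactant `C=[CH:6]/[CH:7]=[C:3](/N)[N:1](N)N` is one open chain of four carbons with two double bonds: a methylene end is joined doubly to C6, C6 singly to C7, and C7 doubly to C3. C6 and C7 each carry one hydrogen. C3 carries an amino group and N1, and it has no hydrogen. N1 has three single bonds: one to C3 and two to amino groups. N1 and C6 are joined by no bond in the reactant and stand three bonds apart along the chain, through C3 and C7. At the saddle point the reacting atoms N1, C3, C7 and C6 form a ring of four atoms. One molecule gives two. The new bond in `C=[CH:6][N:1](N)N` is N1-C6: C6 now bears N1 in place of C7, and N1 bears C6 in place of C3. What is new in `[CH:7]#[C:3]N` is the triple bond C3-C7, with the amino group on C3 and one hydrogen on C7.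

The two barriers are taken from the minimum at the reactant end of the path; one level serves throughout, B3LYP-D3(BJ)/def2-SVP, for geometries and harmonic frequencies too; free energies are for an ideal gas at 1 atm, 298.15 K; in this class one molecule passes through the saddle point. Three terms lead from the electronic barrier to the free energy of activation: zero-point energy, thermal enthalpy, and minus the temperature times the entropy, each as a change. In free energy the barrier of this step reads 85.9 kcal/mol, in electronic energy 86.8 kcal/mol: they differ by the correction, -0.9 kcal/mol. Over 50 counted steps of the class: a median correction of -2.6 kcal/mol, -4.0 kcal/mol to -1.3 kcal/mol for four in five; this step's correction lies over that range. The rule to carry over: electronic barrier less 2.6 kcal/mol gives the barrier in free energy, within 1.4 kcal/mol for at least four in five counted steps. Tried on this step: 86.8 kcal/mol with 2.6 kcal/mol taken off comes to 84.2 kcal/mol; the calculation gives 85.9 kcal/mol: 1.7 kcal/mol off, outside the margin.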